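What do the two reactants look like as drawn? The hydrogen member is `C[CH2:9][O:4][NH:2][C:1](N)=O`, the methyl member `C[CH:9](C)[O:4][NH:2][C:1](N)=O`. In both, C9 is bonded to O4, O4 to N2, and N2 to the carbonyl carbon C1 of a urea unit.

Which bonds must change? The products are `C[CH2:9][N@@H+:2]([O-:4])[C:1](N)=O` and `C[CH:9](C)[N@@H+:2]([O-:4])[C:1](N)=O`. Between reactant and product C9-O4 breaks and C9-N2 forms, while O4 stays on N2. The reacting atoms C9, O4 and N2 make a ring of three atoms at the saddle point. In the drawn product N2 bears a formal positive charge and O4 a formal negative one.

What is changed, and where? The varied group sits directly on C9, the atom that gives up one bond and takes on another. In the hydrogen member C9 bears one methyl group and two hydrogens. In the methyl member one of these hydrogens is replaced by a second methyl group.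

What would one expect from the structures alone? The forecaster pictured a bridged carbon that would carry a share of positive charge. It reasoned that the departing oxygen would keep the electron pair, and that the nitrogen next to the carbonyl group should give little in return. The forecaster argued that an added alkyl group on the migrating carbon would stabilise such a carbon. It thought the carbon-oxygen bond of the branched reactant should also be the weaker one. The forecaster concluded that the methyl member should have the advantage in the barrier.

How are the energies counted? In what comes next, energies are given in electronic energy at B3LYP-D3/TZVP in the gas phase, unless something else is named, and a barrier is counted from the reactant as the data set optimised it on its own. The energies are the RGD1 data set's own, at B3LYP-D3/TZVP; the set assigned each saddle point to its reaction with a trained classifier and reports no path followed from any of them at a DFT level; bond orders and charges are ours, at B3LYP-D3(BJ)/def2-SVP on the data set's geometries.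

What does the change do to the barrier? The calculation gives a clear result: the barrier in electronic energy at B3LYP-D3/TZVP in the gas phase (above the reactant as the data set optimised it on its own) of the methyl member lies 2.7 kcal/mol below that of the hydrogen member. On which member it is: the blind forecast that the methyl member would have the lower barrier holds: the barrier in electronic energy at B3LYP-D3/TZVP in the gas phase (above the reactant as the data set optimised it on its own) for the methyl member, 69.3 kcal/mol, is lower than that for the hydrogen member, 72.0 kcal/mol. On the size of the gap: the blind forecast of 4.0 kcal/mol for the gap by which the methyl member would lie below the other, both barriers taken in electronic energy at B3LYP-D3/TZVP in the gas phase (above the reactant as the data set optimised it on its own), came out 1.3 kcal/mol too large, which counts as a hit.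

Where does the step come out in energy? By the calculation, the reaction energy in electronic energy at B3LYP-D3/TZVP in the gas phase (between the molecules of the two sides, each as the data set optimised it on its own) for the hydrogen member, 15.4 kcal/mol, and that for the methyl member, 15.9 kcal/mol, are about the same.

How long is the breaking bond at the two saddle points? The calculation finds that C9-O4 at the transition state of the hydrogen member, 2.00 Å, is shorter than that bond at the transition state of the methyl member, 2.13 Å.

How far have the bonds changed? For this, bond orders are Wiberg bond orders in the IAO basis, at B3LYP-D3(BJ)/def2-SVP on the data set's geometries. In the one member, at the transition state of the hydrogen member, C9-O4 is further along than C9-N2. In the other, at the transition state of the methyl member, C9-O4 is further along than C9-N2. For the average, the calculation gives that the mean share of their change in bond order that the two forming and breaking bonds have made at the transition state of the hydrogen member, 54%, and that at the transition state of the methyl member, 54%, are about the same, and the transition state is central in both members.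

How evenly do the two bonds change? By the calculation, the synchronicity at the transition state of the hydrogen member, 0.80, is larger than that at the transition state of the methyl member, 0.67.

How long is the forming bond? The calculation finds that C9-N2 at the transition state of the methyl member, 2.02 Å, is longer than that bond at the transition state of the hydrogen member, 1.91 Å.

Does the C9-N2 distance at the transition state go along with the barrier here?

In this pair the lower barrier in electronic energy at B3LYP-D3/TZVP in the gas phase goes with the longer C9-N2 distance at the transition state.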